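Take a look at this step with me: `N[C:8](=O)[CH3:7].N/[N:1]=[CH:9]\O>>N[N:1]([C:8](N)=O)[CH:9](O)[CH3:7]`. The forecaster thought this was an insertion of a carbon-nitrogen double bond into a carbon-carbon single bond. Partner A is `[CH3:7][C:8](N)=O`, which bears C7 and C8, and partner B is `N/[N:1]=[CH:9]\O`, which bears N1 and C9.

Count the changes with me. C7-C9 forms, C8-N1 forms and C7-C8 breaks, while C9-N1 drops to a single bond. C7 is the methyl carbon, and it moves from C8 to C9. C8 keeps its carbonyl oxygen and its amino group, N1 keeps its amino group, and C9 keeps its hydroxy group.

What can you reason out with nothing but these structures? The forecaster pictured C7 bridging C8 and C9 with partial bonds to both. It reasoned that a strong carbon-carbon sigma bond would have to be largely broken, and that the bridging methyl carbon would be poorly bound. The forecaster also expected C8 to pyramidalise, at a price to the amide group of partner A, in the mistaken belief that C8 is tetrahedral in the product, where it is in fact still a trigonal carbonyl carbon. The forecaster assumed that the hydroxy group and the amino group on N1 would make C9 less electrophilic, so the moving methyl carbon would find little assistance. The forecaster judged that the amino group on N1 would help C8-N1 to form, but that this help would fall short of paying for the bridging methyl. The forecaster concluded that the barrier would lie above those of polar additions.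

And the shape of the saddle point? The forecaster reasoned that the bridging methyl would stand roughly equidistant from both carbons. C7-C8 should be stretched beyond its normal length, and C7-C9 should be a little longer still. The forecaster judged that the breaking and forming bonds would be comparable in extent and that the transition state would be central.

Now let us open the calculation, and one convention comes before any energy. Barriers are counted from the complex of the two partners; unless something else is named they are given in electronic energy, in the gas phase, at M06-2X/def2-TZVP//B3LYP-D3(BJ)/def2-SVP.

Start with the price of reshaping the two molecules. Partner A needs 80.9 kcal/mol of electronic energy to distort partner A into its transition-state shape at B3LYP-D3(BJ)/def2-SVP in the gas phase. Partner B needs 9.3 kcal/mol of electronic energy to distort partner B into its transition-state shape at B3LYP-D3(BJ)/def2-SVP in the gas phase. Once the two distorted partners meet, the calculation gives an electronic interaction energy of -18.9 kcal/mol between the two distorted partners at the transition state at B3LYP-D3(BJ)/def2-SVP in the gas phase.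

How high is the step itself? The barrier in electronic energy above the complex of the two partners in the gas phase, always with the saddle point and the minima on both sides as optimised at B3LYP-D3(BJ)/def2-SVP, comes to 77.2 kcal/mol at B3LYP-D3(BJ)/def2-SVP, 80.0 kcal/mol at ωB97M-V/def2-TZVP and 80.0 kcal/mol at M06-2X/def2-TZVP. The blind forecast of 58.0 kcal/mol for the barrier in electronic energy above the complex of the two partners at M06-2X/def2-TZVP//B3LYP-D3(BJ)/def2-SVP in the gas phase came out 22.0 kcal/mol too low. Across the whole step, the calculation gives a reaction energy of -14.9 kcal/mol in electronic energy between the minima at the two ends of the path at M06-2X/def2-TZVP//B3LYP-D3(BJ)/def2-SVP in the gas phase.

Turn now to the geometry. The optimised structure has the reacting atoms in a ring of four atoms.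

Take the breaking bond. The path starts with C7-C8 measuring 1.52 Å at the reactant end of the path and reaches C7-C8 measuring 2.13 Å at the transition state. The forecast of 2.05 Å for C7-C8 came out 0.08 Å too short, which counts as a hit.

What about the new carbon-carbon bond? The product end of the path has C7-C9 measuring 1.53 Å at the product end of the path, and the saddle point has C7-C9 measuring 2.32 Å at the transition state. The forecast of 2.15 Å for C7-C9 came out 0.17 Å too short.

The new carbon-nitrogen bond completes the set, with C8-N1 measuring 1.38 Å at the product end of the path and C8-N1 measuring 1.56 Å at the transition state.

Lengths alone leave you asking how far each bond has come, and where the charge has gone. By bond order is meant the Wiberg bond order in the IAO basis, by charge the IAO charge, at B3LYP-D3(BJ)/def2-SVP. Follow the charge across the two molecules: partner B has given up 0.36 e of charge at the transition state, and partner A has taken up 0.36 e of charge at the transition state.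

And the bonds? C7-C9 stands at 24% of its change in bond order at the transition state, C8-N1 stands at 66% of its change in bond order, and C7-C8 stands at 58% of its change in bond order. By this measure the breaking of C7-C8 runs ahead of the forming of C7-C9, against the guess that they would be comparable in extent. The three forming and breaking bonds have made 49% of their change in bond order on average. Along the path the bonds change in one stage, and along the path C8-N1 changes before C7-C9. The blind forecast that the transition state would be central holds: this is a central transition state.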